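How far along its path does the saddle point of the step `C[C:5]([C+](Cl)[CH:4]=[CH2:6])=[CH2:8]>>C[C:5]1=C(Cl)[CH+:4][CH2:6][CH2:8]1` lie, and where does that place the step among the others of its class?

C6-C8 has to be made, while C6-C4 and C5-C8 each drop to a single bond. The step drawn here, read from left to right, is a 4 pi electrocyclic ring closure of a pentadienyl cation.

The reactant is an open chain of five carbons that carries one positive charge. Read from end to end, the chain runs C8, C5, the chlorine-bearing carbon, C4, C6. That middle carbon has no label in the drawing, and it is the carbon with the formal positive charge. On one side of it, C5 is doubly bonded to C8; on the other, C4 is doubly bonded to C6. The two chain ends, C6 and C8, are both methylene ends, and these are the atoms that become bonded to each other.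

The groups around them differ on the two sides of the chain. C5, next to C8, bears a methyl group and has no hydrogen. C4, next to C6, bears one hydrogen. The chlorine atom stands on the middle carbon, between C5 and C4, and so it lies on neither chain end.

In the product, C6 and C8 are joined, so the chain has closed to a ring of five carbons: C5, the chlorine-bearing carbon, C4, C6 and C8. C6 and C8 are now two neighbouring ring methylene groups, each still with its two hydrogens. The methyl group stays on C5 and the chlorine atom stays on its carbon, and the product draws a double bond between these two ring atoms. The formal positive charge now stands on C4, which keeps its one hydrogen and lies next to the chlorine-bearing carbon. Every atom of the reactant is present in the product, so the two cations are isomers.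

Energies are electronic, at B3LYP-D3(BJ)/def2-SVP in the gas phase, counted from the minimum at the reactant end of the path; how far a bond has come means the share made of its change in Wiberg bond order between the path's two ends. The barrier comes to 7.4 kcal/mol, the reaction energy to -24.4 kcal/mol. At the saddle point C6-C8 measures 2.27 Å (bond order 0.35). The forming bond has come 30% of its way at the saddle point; the 180 steps of its class computed alike show a median of 29%, eight of ten between 21% and 43%: this step lies inside that span. Up to a reaction energy of -21.1 kcal/mol, their median, these steps make up the more downhill half, with saddle points at a median of 25%; the other half at 38%: in this class the bonds have come less far at the saddle points of the more downhill steps; this step is of the more downhill half. Its class beside two others computed alike, in the order of their median reaction energies; each gives that median and the median of how far the bonds have come at the saddle points: a 1,3-dipolar cycloaddition of an azomethine imine to an alkene, 126 steps: -37.4 kcal/mol, 31%; this step's class, 180 steps: -21.1 kcal/mol, 29%; a 1,3-dipolar cycloaddition of a diazo compound to a carbonyl group, 58 steps: -9.7 kcal/mol, 43%. On a next step of this step's class allow for 14 points to either side of the class's median: eight of ten or more of its steps lie within that; less far the more downhill that next step is.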